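I start with what is drawn: `C[c:7]1[cH:5][cH:1]c(=O)o[cH:3]1.c1coc([C:8]#[CH:6])n1>>C[C:7]1=[CH:5][C@H:1]2C(=O)O[C@@H:3]1[C:8](c1ncco1)=[CH:6]2`. C1 sits next to the carbonyl carbon of the pyrone ring. C3 sits next to the ring oxygen. The methyl group stands on C7, and C7 is bonded to C3. On the alkyne, C6 carries a hydrogen and C8 carries the oxazole ring. The step drawn here, read from left to right, is a Diels-Alder reaction of a 2-pyrone with an alkyne. Two bonds form: C1-C6 and C3-C8. C1-C5 and C7-C3 each drop to a single bond, C6-C8 drops from a triple to a double bond, and C5-C7 rises to a double bond.

Now I ask what is open. How high is the barrier? Which kind of energy do I quote it in? From which starting point do I count it? I fix my terms now: unless something else is named, an energy here is an electronic energy at ωB97M-V/def2-TZVP on geometries from B3LYP-D3(BJ)/def2-SVP in the gas phase, and a barrier is counted from the separated molecules. I begin with the bare electronic energy and write down a barrier of 18.1 kcal/mol in electronic energy above the separated molecules at ωB97M-V/def2-TZVP//B3LYP-D3(BJ)/def2-SVP in the gas phase.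

I take the kinds of energy one at a time. Zero-point energy is the vibrational energy that a molecule keeps even in its lowest vibrational state. With that term included, I have a barrier of 18.9 kcal/mol in electronic energy with zero-point energy above the separated molecules at ωB97M-V/def2-TZVP//B3LYP-D3(BJ)/def2-SVP in the gas phase. Enthalpy is next, and I note a barrier of 18.6 kcal/mol in enthalpy above the separated molecules at ωB97M-V/def2-TZVP//B3LYP-D3(BJ)/def2-SVP in the gas phase. Then comes free energy, where I find a barrier of 31.8 kcal/mol in free energy (harmonic, 1 atm) above the separated molecules at ωB97M-V/def2-TZVP//B3LYP-D3(BJ)/def2-SVP in the gas phase. Treating the low modes after Grimme, I get a barrier of 32.6 kcal/mol in free energy (low modes after Grimme, 1 atm) above the separated molecules at ωB97M-V/def2-TZVP//B3LYP-D3(BJ)/def2-SVP in the gas phase. I turn to the standard state, and the harmonic treatment gives a barrier of 29.9 kcal/mol in free energy (harmonic, 1 M) above the separated molecules at ωB97M-V/def2-TZVP//B3LYP-D3(BJ)/def2-SVP in the gas phase. With the low modes after Grimme at that standard state, I arrive at a barrier of 30.7 kcal/mol in free energy (low modes after Grimme, 1 M) above the separated molecules at ωB97M-V/def2-TZVP//B3LYP-D3(BJ)/def2-SVP in the gas phase.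

Now the starting point. The two partners can meet and form a complex, and that complex is a zero of its own. Counting from it, I write a barrier of 24.5 kcal/mol in electronic energy above the complex of the two partners at ωB97M-V/def2-TZVP//B3LYP-D3(BJ)/def2-SVP in the gas phase. Counted from the complex of the two partners the barrier in electronic energy at B3LYP-D3(BJ)/def2-SVP in the gas phase is 8.1 kcal/mol higher than counted from the separated molecules. Keep basis-set superposition in mind: with a double-zeta basis, partners that sit close use each other's basis functions, so the complex and the saddle point both come out a few kcal/mol too low relative to the separated molecules. For free energy from the same complex, I take a barrier of 26.6 kcal/mol in free energy (low modes after Grimme, 1 M) above the complex of the two partners at ωB97M-V/def2-TZVP//B3LYP-D3(BJ)/def2-SVP in the gas phase.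

Where does the step lead? The path ends with a reaction energy in electronic energy between the minima at the two ends of the path at ωB97M-V/def2-TZVP//B3LYP-D3(BJ)/def2-SVP in the gas phase that comes to -41.0 kcal/mol. I also have a reaction energy in electronic energy between the minima at the two ends of the path at B3LYP-D3(BJ)/def2-SVP in the gas phase that comes to -37.2 kcal/mol.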